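`Brc1ccc([CH2:8][OH:1])cc1.CC(C)[CH:2]=[O:7]`

Let us look first at what sits on the reacting atoms. C8 carries a phenyl ring with bromine at its para position, the hydroxyl oxygen O1 and the hydrogen H8, and O1 carries H1. C2 is an aldehyde carbon with an isopropyl group beside it and O7 doubly bonded to it. The step we have on the board is `Brc1ccc([CH2:8][OH:1])cc1.CC(C)[CH:2]=[O:7]>>Brc1ccc([CH:8]=[O:1])cc1.CC(C)[CH2:2][OH:7]`. The step drawn here, read from left to right, is an uncatalysed transfer of two hydrogens from an alcohol to a carbonyl group. Reading across the arrow, H8-C8 breaks and H8-C2 forms, while O1-H1 breaks and H1-O7 forms. C8-O1 rises to a double bond and C2-O7 drops to a single bond.

Now to what one would expect from these structures. The forecaster reasoned that the climb should be costly, since no metal or acid would polarise the carbonyl group. It argued that H8 should pass from carbon to carbon against poor orbital overlap. At C8 the aryl ring and the hydroxyl group should stabilise positive character as H8 leaves. The isopropyl group should make C2 a slightly reluctant acceptor. So the forecaster expected H8-C8 to change before H8-C2. It judged that conjugation of the new aldehyde with the aryl ring should roughly balance the loss of the aliphatic aldehyde, so the transition state should lie near the middle of the path. Both hydrogens were expected to cross in one continuous motion, so the path should run in one stage.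

Two conventions before we walk the path. Barriers are counted from the complex of the two partners; unless something else is named they are given in electronic energy, in the gas phase, at B3LYP-D3(BJ)/def2-SVP. By bond order is meant the Wiberg bond order in the IAO basis.

Let us keep our eye on H8 and H1 as we go. 23% into the stretch of the path in which the bonds change, the electronic energy at B3LYP-D3(BJ)/def2-SVP in the gas phase stands at 18.5 kcal/mol above the complex of the two partners; H8-C2 is 1.67 Å long (bond order 0.12), H1-O7 is 1.48 Å long (0.17), H8-C8 is 1.13 Å long (0.80), O1-H1 is 0.99 Å long (0.70).

Where does the transition state lie? The transition state comes at 43% of the stretch of the path in which the bonds change. The blind forecast that the transition state would be central holds: judged by how far the bond changes have come, the transition state is central. In the calculation the climb to it is a 28.8 kcal/mol barrier in electronic energy above the complex of the two partners at B3LYP-D3(BJ)/def2-SVP in the gas phase. Beside it stands a 35.0 kcal/mol barrier in electronic energy above the complex of the two partners at ωB97M-V/def2-TZVP//B3LYP-D3(BJ)/def2-SVP in the gas phase. On the height of the top, the blind forecast of 32.0 kcal/mol for the barrier in electronic energy above the complex of the two partners at B3LYP-D3(BJ)/def2-SVP in the gas phase came out 3.2 kcal/mol too high.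

Do H8-C8 and O1-H1 change together or one after the other? Along the path H8-C8 and O1-H1 change together. At H8, H8-C8 is half changed at 43% of the stretch of the path in which the bonds change, and H8-C2 is half changed at 44% of that stretch. Concerning the sequence there, the blind forecast that H8-C8 would change before H8-C2 along the path stays open: the calculation does not settle it. The forecast that the path would run in one stage holds: the path runs in one stage.

Past the top we return to C8 and O1. 75% into the stretch of the path in which the bonds change, the electronic energy at B3LYP-D3(BJ)/def2-SVP in the gas phase stands at 11.5 kcal/mol above the complex of the two partners; H8-C2 is 1.11 Å long (bond order 0.86), H1-O7 is 0.98 Å long (0.74), H8-C8 is 1.80 Å long (0.08), O1-H1 is 1.55 Å long (0.13). At 75% of that stretch the path is not yet at its end: the energy there lies 11.5 kcal/mol above the minimum at the product end of the path. The step as a whole carries a reaction energy of 0.0 kcal/mol in electronic energy between the minima at the two ends of the path at B3LYP-D3(BJ)/def2-SVP in the gas phase.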